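In `[C-:1]#[N+:3][c:8]1ccc(Cl)cc1` the isocyanide group hangs on ring carbon C8 through its nitrogen N3, and the terminal carbon C1 carries a formal negative charge beside the positive N3. A chlorine sits on the ring carbon opposite C8. In the product `[N:3]#[C:1][c:8]1ccc(Cl)cc1` the same two atoms are turned round: C8-C1 forms and C8-N3 breaks, and the formal charges are gone.

What would one expect of the energy released? The forecaster reasoned that a charge-separated group with a divalent carbon should give way readily to a nitrile of normal valences. It thought that the nitrile would also conjugate with the ring, so it expected a clearly exothermic step.

And of the climb? The forecaster argued that the migrating ring carbon would have to bridge both atoms of the triple bond while its bond to nitrogen is largely given up, so that the barrier should be high. It expected the ring to ease the shift somewhat through its pi system. The forecaster judged that the remote chlorine would change the barrier only slightly.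

To put numbers on this a convention is needed: barriers are counted from the reactant at its lowest located minimum; unless something else is named they are given in electronic energy, in the gas phase, at ωB97M-V/def2-TZVP//B3LYP-D3(BJ)/def2-SVP.

How high is the saddle point? The calculation finds a barrier in electronic energy above the reactant at its lowest located minimum at ωB97M-V/def2-TZVP//B3LYP-D3(BJ)/def2-SVP in the gas phase that comes to 37.2 kcal/mol. On this height, the blind forecast of 38.0 kcal/mol for the barrier in electronic energy above the reactant at its lowest located minimum at ωB97M-V/def2-TZVP//B3LYP-D3(BJ)/def2-SVP in the gas phase was 0.8 kcal/mol too high, which counts as a hit.

What does the step release? The computed answer is a reaction energy in electronic energy between the separate, relaxed molecules of the two sides at ωB97M-V/def2-TZVP//B3LYP-D3(BJ)/def2-SVP in the gas phase that comes to -19.8 kcal/mol. The blind forecast of -22.0 kcal/mol for the reaction energy in electronic energy between the separate, relaxed molecules of the two sides at ωB97M-V/def2-TZVP//B3LYP-D3(BJ)/def2-SVP in the gas phase was 2.2 kcal/mol too low.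

Does the starting point of the count matter? Counting from the end of the path itself leads to a barrier in electronic energy above the minimum at the reactant end of the path at ωB97M-V/def2-TZVP//B3LYP-D3(BJ)/def2-SVP in the gas phase that comes to 37.2 kcal/mol.

What happens when the kind of energy is changed? As the opening correction, going from electronic energy to electronic energy with zero-point energy at B3LYP-D3(BJ)/def2-SVP in the gas phase lowers the barrier, counted from the reactant at its lowest located minimum, by 1.6 kcal/mol. With thermal terms included, going from electronic energy to enthalpy at B3LYP-D3(BJ)/def2-SVP in the gas phase lowers the barrier, counted from the reactant at its lowest located minimum, by 1.8 kcal/mol. The harmonic free energy comes next: going from electronic energy to free energy (harmonic, 1 atm) at B3LYP-D3(BJ)/def2-SVP in the gas phase lowers the barrier, counted from the reactant at its lowest located minimum, by 1.8 kcal/mol.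

How are soft vibrations handled? In the treatment after Grimme the entropy of each vibration lies between that of a harmonic oscillator and that of a free rotor, the closer to the rotor the softer the vibration, while zero-point energy and enthalpy stay harmonic.

With this treatment, going from electronic energy to free energy (low modes after Grimme, 1 atm) at B3LYP-D3(BJ)/def2-SVP in the gas phase lowers the barrier, counted from the reactant at its lowest located minimum, by 1.9 kcal/mol. Changing the standard state as well, the molecule faces a barrier in free energy (low modes after Grimme, 1 M) above the reactant at its lowest located minimum at ωB97M-V/def2-TZVP//B3LYP-D3(BJ)/def2-SVP in the gas phase that comes to 35.3 kcal/mol.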